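`CN(C)C(=O)[CH:9]=[N+:8]=[N-:7].NC(=O)[CH:1]=[CH2:5]`

Which bonds have to be made and broken among C9, N8, N7, C1 and C5 can be read from the reaction as drawn: `CN(C)C(=O)[CH:9]=[N+:8]=[N-:7].NC(=O)[CH:1]=[CH2:5]>>CN(C)C(=O)[C@@H:9]1[N:8]=[N:7][CH2:5][C@H:1]1C(N)=O`.

As drawn, from left to right, this step is a 1,3-dipolar cycloaddition of a diazo compound to an alkene.

On the left stands the diazo compound `CN(C)C(=O)[CH:9]=[N+:8]=[N-:7]`, a chain of C9, N8 and N7 in which N8 carries a formal positive charge and the terminal N7 a formal negative one. C9 bears one hydrogen and a dimethylamide group, attached through its carbonyl carbon. The partner is acrylamide, `[CH2:5]=[CH:1]C(N)=O`, whose carbon-carbon double bond joins C1 to C5. C1 bears one hydrogen and a primary amide group, and C5 is a methylene end. On the right stands a single neutral molecule, `CN(C)C(=O)[C@@H:9]1[N:8]=[N:7][CH2:5][C@H:1]1C(N)=O`, with a ring of five atoms: C9, N8, N7, C5 and C1. Two bonds form, each between an atom of the diazo chain and a carbon of the alkene. C9-C1 is a new bond between the two carbons that bear the amide groups. N7-C5 is a new bond between the terminal nitrogen and the methylene end. C9-N8 drops to a single bond, and C1-C5 drops to a single bond. N8 and N7 carry no formal charge in the product. C9 and C1 are stereocentres there, each drawn with a defined configuration.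

In this class two molecules become one; both reaction energies are differences between the separate, relaxed molecules of the two sides, product side less reactant side; a single level serves throughout, B3LYP-D3(BJ)/def2-SVP in the gas phase, for geometries and harmonic frequencies too; 298.15 K, every species an ideal gas at 1 atm. A correction of +19.5 kcal/mol leads from this step's reaction energy of -36.0 kcal/mol in electronic energy to -16.5 kcal/mol in free energy. +15.7 kcal/mol is the entropy term by itself: two freely moving molecules have become one, which trades translation and rotation for vibration; zero-point energy and thermal enthalpy make up the other +3.8 kcal/mol of the correction. Taking every class together, over 22,021 computed steps in which two molecules become one, none larger than 28 non-hydrogen atoms, +18.1 kcal/mol is the median correction, and from +16.1 kcal/mol to +19.7 kcal/mol lie four in five; so a step of no known class is estimated by its electronic reaction energy plus 18.1 kcal/mol, with 2.0 kcal/mol as the margin. The margin is too narrow for some kinds of joining, though, whose correction is only about 15 kcal/mol. Narrowed to this class (719 counted steps) the median correction is +18.4 kcal/mol and four in five fall between +17.2 kcal/mol and +19.5 kcal/mol; the step told here stands at the upper end of that range. The finer rule puts the reaction energy in free energy of a further step of the class at its electronic reaction energy plus 18.4 kcal/mol, margin 1.2 kcal/mol (how far that range reaches from its median); neither margin says how accurate a reaction energy is at this level: each measures the spread of the correction. Here the rule by the count of molecules yields -17.9 kcal/mol and the calculation -16.5 kcal/mol: a gap of 1.4 kcal/mol, inside that rule's margin of 2.0 kcal/mol. The class's rule on this step: -36.0 kcal/mol plus 18.4 kcal/mol gives -17.6 kcal/mol, 1.1 kcal/mol from the computed -16.5 kcal/mol, inside the class's margin of 1.2 kcal/mol; the nearer estimate is the class's.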